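`FC(F)(F)[C:4]#[N+:3][S-:2].C[CH:9]=[O:6]`

C4-O6 and S2-C9 are the two bonds to be made, in this reaction as drawn: `FC(F)(F)[C:4]#[N+:3][S-:2].C[CH:9]=[O:6]>>C[C@@H:9]1[S:2][N:3]=[C:4](C(F)(F)F)[O:6]1`

As drawn, from left to right, this step is a 1,3-dipolar cycloaddition of a nitrile sulfide to a carbonyl group.

What are the two molecules on the left? The first, `FC(F)(F)[C:4]#[N+:3][S-:2]`, is the nitrile sulfide, a chain of S2, N3 and C4. S2 carries a formal negative charge and N3 a formal positive charge, and a triple bond joins N3 to C4. The trifluoromethyl group stands on C4. The second, `C[CH:9]=[O:6]`, is acetaldehyde. Its C9 bears a methyl group and a hydrogen, and a double bond joins C9 to O6.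

What stands on the right? The product `C[C@H:9]1[O:6][C:4](C(F)(F)F)=[N:3][S:2]1` is one five-membered ring. Going round it, S2 is bonded to N3, N3 to C4, C4 to O6, O6 to C9, and C9 to S2.

What is gone from the left side? Both formal charges are gone. C4-N3, a triple bond on the left, is a double bond on the right, and O6-C9 drops to a single bond.

What sits at the reacting carbons on the right? C4 is bonded to the trifluoromethyl group, N3 and O6, and it carries no hydrogen. C9 bears four different substituents, namely methyl, hydrogen, O6 and S2, and the product is drawn as one configuration at that centre.

The energies are electronic, in the gas phase; each reaction energy is taken between the separate, relaxed molecules of the two sides; one set of geometries, optimised at B3LYP-D3(BJ)/def2-SVP, serves both levels.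

This step's reaction energy reads -39.1 kcal/mol at B3LYP-D3(BJ)/def2-SVP and -36.9 kcal/mol at B3LYP-D3(BJ)/def2-TZVP; that is a shift of +2.2 kcal/mol.

Within the class, over 63 counted steps, the median shift is +2.9 kcal/mol, with eight of ten between +2.2 kcal/mol and +3.5 kcal/mol; this step is among those counted and lies at the lower end of that span.

With a further step of this class in hand, add 2.9 kcal/mol to the value at B3LYP-D3(BJ)/def2-SVP, and the result estimates that step's reaction energy at B3LYP-D3(BJ)/def2-TZVP, allowing 0.7 kcal/mol, as far as that span reaches from the median; the margin is on the shift between the two levels alone, not on how accurate either level is.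

For this step the rule yields -39.1 kcal/mol plus 2.9 kcal/mol, that is -36.2 kcal/mol; at B3LYP-D3(BJ)/def2-TZVP the calculation gives -36.9 kcal/mol; the difference, 0.7 kcal/mol, is inside the margin. On the same geometries the more reliable ωB97M-V/def2-TZVP gives this step a reaction energy of -48.4 kcal/mol.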